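Notes on this one, starting from the drawing. In the alkyne `CC(=O)N(C)C[C:1]#[CH:8]`, C8 is the terminal carbon and bears one hydrogen. C1, the internal alkyne carbon, bears a methylene group, and that methylene is bonded to an amide nitrogen that also carries a methyl group and an acetyl group. The other reactant, `[N-:5]=[N+:3]=[O:7]`, is a chain of three atoms: N5 at one end with a formal negative charge, N3 in the centre with a formal positive charge, and O7 at the other end. N5 and O7 carry no substituent. The drawn product is `CC(=O)N(C)C[c:1]1[n:5][n:3][o:7][cH:8]1`.

The step drawn here, read from left to right, is a 1,3-dipolar cycloaddition of nitrous oxide to an alkyne.

Two bonds form: O7-C8 joins the oxygen end of the nitrous oxide to the hydrogen-bearing alkyne carbon, and N5-C1 joins the terminal nitrogen to the carbon with the methylene group. C8-C1 is drawn triple in the alkyne and as a ring bond in the product. O7-N3 and N3-N5 are both drawn double on the left and as ring bonds on the right. At the saddle point the reacting atoms form a ring of five atoms.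

A barrier is counted from the separated molecules; all barriers rest on electronic energies from B3LYP-D3(BJ)/def2-SVP; every structure stays as optimised in the gas phase; a solvent model changes the energy alone. This step's barrier stands at 24.1 kcal/mol in a conductor-like polarizable continuum model of acetonitrile and at 22.9 kcal/mol in the SMD (solvation model based on density) continuum model of acetonitrile, and the shift is -1.2 kcal/mol. With 99 steps of this class counted, eight of ten shifts lie from -1.2 kcal/mol to -0.7 kcal/mol, around a median of -1.1 kcal/mol; this step is one of the counted; it lies at the lower edge of that span. Where a further step of this class comes in, the barrier in the SMD model of acetonitrile is estimated as the one in the conductor-like model of acetonitrile less 1.1 kcal/mol; the margin on that is 0.4 kcal/mol, the span's greatest distance from the median; the margin is on the shift alone, not on how true either model is. Carried out on this step, the rule gives 24.1 kcal/mol less 1.1 kcal/mol, that is 23.0 kcal/mol, and the calculation in the SMD model of acetonitrile has 22.9 kcal/mol; the two lie 0.1 kcal/mol apart, inside the margin; the barrier in the conductor-like model of acetonitrile, left as it is, lies 1.2 kcal/mol from the value computed in the SMD model of acetonitrile.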